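`FC(F)[C:9]#[N+:2][S-:8].c1coc([C:5]2=[CH:4]CCC2)n1`

Take the group on C9: difluoromethyl in one reaction, methyl in the other, and that is the single change between the two structures. Compare `FC(F)[C:9]#[N+:2][S-:8]` with `C[C:9]#[N+:2][S-:8]`; each meets the same partner, `[CH:4]1=[C:5](c2ncco2)CCC1`, a cyclopentene ring with an oxazole ring on C5. Which bonds have to change? Two bonds form, C9-C5 and S8-C4, C9-N2 drops to a double bond, and C5-C4 drops to a single bond. Where does the group sit, then? Directly on C9, an atom that gains a bond.

Keep two questions open as you go on. What happens to the barrier when you swap the group? And which of the two new bonds, C9-C5 or S8-C4, differs between the members at the transition state?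

To read the barriers, keep in mind that what follows is electronic energy at ωB97M-V/def2-TZVP on geometries from B3LYP-D3(BJ)/def2-SVP in the gas phase wherever nothing else is named, with each barrier counted from the separated molecules. Now the change itself: from the difluoromethyl member to the methyl member the barrier in electronic energy above the separated molecules at ωB97M-V/def2-TZVP//B3LYP-D3(BJ)/def2-SVP in the gas phase goes up by 2.8 kcal/mol, from 3.8 kcal/mol to 6.6 kcal/mol.

What do the two transition states look like? Here by bond order is meant the Wiberg bond order in the IAO basis, by charge the IAO charge, at B3LYP-D3(BJ)/def2-SVP. The transition state is early in both members. The group stands on C9. The bond to ask about next is C9-C5. How long is it in each case? The optimised structures have 2.26 Å for C9-C5 and 2.68 Å for S8-C4 at the transition state of the difluoromethyl member, and 2.28 Å for C9-C5 and 2.57 Å for S8-C4 at the transition state of the methyl member. The two members are about the same in the C9-C5 distance, the charge on C5 and the charge on C4, all at the transition state.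

Turn then to S8-C4, at the other end of the three-atom unit. S8-C4 at the transition state of the difluoromethyl member, 2.68 Å, is longer than that bond at the transition state of the methyl member, 2.57 Å. How do the two new bonds stand within one member? At the transition state of the difluoromethyl member, S8-C4 and C9-C5 are about equally far along.

What about the charges on the atoms of the unit that take the new bonds? The charge on C9 at the transition state of the methyl member, 0.14 e, is more positive than that at the transition state of the difluoromethyl member, 0.07 e. At the sulfur end, the charge on S8 at the transition state of the difluoromethyl member, 0.06 e, is more positive than that at the transition state of the methyl member, 0.03 e.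

Where does the step end? The reaction energy in electronic energy between the separate, relaxed molecules of the two sides at ωB97M-V/def2-TZVP//B3LYP-D3(BJ)/def2-SVP in the gas phase for the methyl member, -48.2 kcal/mol, is higher than that for the difluoromethyl member, -58.3 kcal/mol.

Take one more look at the barriers: the barrier in electronic energy above the separated molecules at B3LYP-D3(BJ)/def2-SVP in the gas phase for the methyl member, 2.3 kcal/mol, is higher than that for the difluoromethyl member, -0.9 kcal/mol.

And the S8-C4 distance at the transition state: how does it go with the barrier in this pair?

In this pair the lower barrier in electronic energy above the separated molecules at ωB97M-V/def2-TZVP//B3LYP-D3(BJ)/def2-SVP in the gas phase goes with the longer S8-C4 distance at the transition state.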